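`CC(=O)/[CH:9]=[N+:6](/C)[O-:2].C1[CH:1]=[CH:8]1>>CC(=O)[C@@H:9]1[N:6](C)[O:2][C@@H:8]2C[C@H:1]12`

`C/[N+:6]([O-:2])=[CH:9]/C1CC1.C1[CH:1]=[CH:8]1>>C[N:6]1[O:2][C@H:8]2C[C@H:1]2[C@H:9]1C1CC1`

Each of the two reactions drawn here, read from left to right, is a 1,3-dipolar cycloaddition of a nitrone to an alkene.

The single change between the two structures is the group on C9, an atom that gains a bond in the reaction: the acetyl member carries an acetyl group there, and the cyclopropyl member a cyclopropyl group attached through one ring carbon. Everything else is the same in the two reactions. Each nitrone is a three-atom chain C9-N6-O2, with a double bond between C9 and N6, a methyl group and a formal positive charge on N6, a formal negative charge on O2, and one hydrogen on C9. The alkene in both members is cyclopropene, a three-membered ring in which C1 and C8 share the double bond and a methylene group bridges them. Two bonds form, C9-C1 and O2-C8, and none of the drawn connections breaks. C9-N6 drops to a single bond, C1-C8 drops to a single bond, and the formal charges on N6 and O2 disappear. The carbonyl of the acetyl group and the ring of the cyclopropyl group are drawn unchanged in the products. Each product is bicyclic: a five-membered ring of N6, O2, C8, C1 and C9, fused along C1-C8 to the three-membered ring that keeps the methylene group.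

The geometries come from B3LYP-D3(BJ)/def2-SVP for both levels; the zero of both barriers is the separated molecules; no lower barrier is named where the two lie within 1.0 kcal/mol; all barriers here are electronic energies in the gas phase.

The acetyl member's barrier stands at 4.6 kcal/mol and the cyclopropyl member's at 3.4 kcal/mol at B3LYP-D3(BJ)/def2-SVP; between the two lies a gap of 1.2 kcal/mol, the cyclopropyl member being the lower.

The acetyl member comes to a barrier of 8.3 kcal/mol at B3LYP-D3(BJ)/def2-TZVP, the cyclopropyl member to one of 8.1 kcal/mol; with 0.2 kcal/mol between the two, the barriers are too close to call.

Going from B3LYP-D3(BJ)/def2-SVP to B3LYP-D3(BJ)/def2-TZVP, the barrier of the acetyl member moves by +3.7 kcal/mol, that of the cyclopropyl member by +4.7 kcal/mol; the cyclopropyl member's barrier less the acetyl member's makes a gap of -1.2 kcal/mol before the change and of -0.2 kcal/mol after, a move of 1.0 kcal/mol.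

Among 161 counted pairs that 208 reactions of the class form, the median size of a barrier's move is 5.1 kcal/mol, that of a gap's move 0.4 kcal/mol; 0.9 kcal/mol or less is the move of eight gaps in ten; where the gap is called at B3LYP-D3(BJ)/def2-SVP, in 97 pairs, the order holds at B3LYP-D3(BJ)/def2-TZVP in 81, turns in 2 and is too close to call in 14; the count takes in this pair too.

When a further pair of the class is taken up, the gap at B3LYP-D3(BJ)/def2-TZVP is usually found within 0.9 kcal/mol of the gap at B3LYP-D3(BJ)/def2-SVP; a single barrier is another matter: its median move, 5.1 kcal/mol, is at least twice the gap's, 0.4 kcal/mol; what is counted is what the change of level does to a pair's gap, not the error of either level.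

For this pair the gap's move is 1.0 kcal/mol: beyond the 0.9 kcal/mol that covers eight cases of ten; and the order that is called at B3LYP-D3(BJ)/def2-SVP cannot be called at B3LYP-D3(BJ)/def2-TZVP.

How often such an estimate holds was counted on some computed cases of the class; for further cases it may hold less often.

Each member's transition state is the exo one; the endo paths are not compared here.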